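Question: which bonds change when this chlorinated aldehyde meets ethyl vinyl ether, and how high is the barrier of the step in each setting computed?

In `Cl[C:8](=[CH2:1])[CH:4]=[O:2]` a chlorine sits on C8, and C8 has two carbon neighbours: the methylene end C1, joined to it by a double bond, and the aldehyde carbon C4, joined to it by a single bond. C4 bears one hydrogen and is double-bonded to the oxygen O2. The atoms C1, C8, C4 and O2 thus form a chain of two double bonds linked by one single bond. In `CCO[CH:9]=[CH2:5]` an ethoxy group sits on C9, and C9 is double-bonded to the methylene end C5.

The reaction as drawn is `Cl[C:8](=[CH2:1])[CH:4]=[O:2].CCO[CH:9]=[CH2:5]>>CCO[C@H:9]1[CH2:1][C:8](Cl)=[CH:4][O:2][CH2:5]1`. The two ends of the chain, C1 and O2, each take one end of the double bond of the ether: C1 joins C9, the carbon with the ethoxy group, and O2 joins the methylene end C5, so a ring closes. Two new bonds form, C1-C9 and O2-C5, and no bond breaks. C1-C8, C4-O2 and C9-C5 each drop to a single bond, and C8-C4 rises to a double bond. The product `CCO[C@H:9]1[CH2:1][C:8](Cl)=[CH:4][O:2][CH2:5]1` is a six-membered ring that runs C9, C1, C8, C4, O2, C5 and back to C9. Its one double bond is C8-C4, the chlorine remains on C8, and the ethoxy group remains on C9, which is a stereocentre as drawn. At the saddle point of this step the reacting atoms form a ring of six atoms, and the shape is exo.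

No structure was relaxed in a solvent: each number there rests on single points at the gas-phase geometries and is set against the gas phase; energies are electronic, at B3LYP-D3(BJ)/def2-SVP, the barrier counted from the complex of the two partners; 0.5 kcal/mol or less counts as about the same. The calculation gives the step a barrier of 30.8 kcal/mol in the gas phase. Acetonitrile lowers the barrier by 0.4 kcal/mol in the conductor-like model and lowers it by 0.9 kcal/mol in SMD: the first counts as about the same as in the gas phase. Toluene lowers the barrier by 0.2 kcal/mol in the conductor-like model and lowers it by 0.5 kcal/mol in SMD: both count as about the same as in the gas phase. Acetonitrile and toluene leave the barrier about where the other does, 0.2 kcal/mol apart, both in the conductor-like model. By charge is meant the IAO charge. The labelled atoms as drawn are C1, C8, C4 and O2 of the chlorinated aldehyde and C9 and C5 of the ether; at them C1-C9 and O2-C5 form, C8-C4 rises to a double bond, and C1-C8, C4-O2 and C9-C5 drop to a single bond. The labelled atoms bear 0.31 e less charge, whatever its sign, at the transition state than at the reactant end of the path. In every 100 steps computed alike whose labelled atoms bear over 0.10 e less charge, signs aside, at the transition state, acetonitrile in the conductor-like model lowers the barrier in 31, raises it in 33 and leaves it about the same in 36: this step belongs to the 36 with about the same barrier; in SMD acetonitrile lowers this step's barrier.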